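In the hydrogen member, `[CH:7]#[N+:1][S-:9].CS[CH:2]=[CH2:5]>>CS[C@@H:2]1[S:9][N:1]=[CH:7][CH2:5]1`, C7 carries a hydrogen and is bonded to N1, and N1 is bonded to S9. On the other partner, C2 carries the methylthio group and C5 is a bare methylene end. The second member starts from `[S-:9][N+:1]#[C:7]C1OCCO1`: the same chain of three atoms, with a 1,3-dioxolan-2-yl group in place of the hydrogen on C7.

Two bonds form, C7-C5 and S9-C2. The product as drawn holds a five-membered ring. The one change sits on C7, an atom that gains a bond.

What should the new group do to the barrier? The forecaster reasoned that its two oxygens would pull electron density through the saturated carbon and favour bond formation. It also expected any group on C7 to stand in the way of C5. The forecaster judged that the pull would be too weak to offset this. The forecaster concluded that the hydrogen member would have the lower barrier, and it estimated the gap between the two members.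

In what follows, energies are given in electronic energy at ωB97M-V/def2-TZVP//B3LYP-D3(BJ)/def2-SVP in the gas phase, unless something else is named, and a barrier is counted from the separated molecules. The blind forecast that the hydrogen member would have the lower barrier does not hold: the barrier in electronic energy above the separated molecules at ωB97M-V/def2-TZVP//B3LYP-D3(BJ)/def2-SVP in the gas phase for the hydrogen member, 6.5 kcal/mol, is higher than that for the 1,3-dioxolan-2-yl member, 4.3 kcal/mol. As to the size of the gap, the blind forecast of 1.5 kcal/mol for the gap by which the hydrogen member would lie below the other, both barriers taken in electronic energy above the separated molecules at ωB97M-V/def2-TZVP//B3LYP-D3(BJ)/def2-SVP in the gas phase, came out 3.7 kcal/mol too large. In the calculation, the barrier in electronic energy above the separated molecules at ωB97M-V/def2-TZVP//B3LYP-D3(BJ)/def2-SVP in the gas phase of the 1,3-dioxolan-2-yl member lies 2.2 kcal/mol below that of the hydrogen member.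

What differs at the saddle points? Start at the atom that carries the new group. By bond order is meant the Wiberg bond order in the IAO basis, by charge the IAO charge, at B3LYP-D3(BJ)/def2-SVP. The charge on C7 at the transition state of the 1,3-dioxolan-2-yl member, 0.06 e, is more positive than that at the transition state of the hydrogen member, -0.04 e.

Now the two forming bonds. The optimised structures have lengths of 2.18 Å for C7-C5 and 3.16 Å for S9-C2 at the transition state of the hydrogen member, beside lengths of 2.15 Å for C7-C5 and 3.10 Å for S9-C2 at the transition state of the 1,3-dioxolan-2-yl member. The transition state is early in both members. The two members are about the same in the C7-C5 distance, the charge on S9, the charge on C5 and the charge on C2, all at the transition state.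

Where does the step end? The reaction energy in electronic energy between the separate, relaxed molecules of the two sides at ωB97M-V/def2-TZVP//B3LYP-D3(BJ)/def2-SVP in the gas phase for the hydrogen member, -54.5 kcal/mol, is higher than that for the 1,3-dioxolan-2-yl member, -58.5 kcal/mol.

Then the pair of barriers at the level of the geometries: the barrier in electronic energy above the separated molecules at B3LYP-D3(BJ)/def2-SVP in the gas phase for the 1,3-dioxolan-2-yl member, -2.6 kcal/mol, is lower than that for the hydrogen member, 0.3 kcal/mol.

That leaves S9-C2, at the other end of the chain. S9-C2 at the transition state of the 1,3-dioxolan-2-yl member, 3.10 Å, is shorter than that bond at the transition state of the hydrogen member, 3.16 Å.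

Does the S9-C2 distance at the transition state go along with the barrier here?

In this pair the lower barrier in electronic energy above the separated molecules at ωB97M-V/def2-TZVP//B3LYP-D3(BJ)/def2-SVP in the gas phase goes with the shorter S9-C2 distance at the transition state.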